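Start with what is drawn. In `COC(=O)[N+:1](=[O:5])[O-:9]` the ester group stands on N1, and N1 also carries O5 and O9, with a formal positive charge on N1 and a formal negative charge on O9. In `FC(F)(F)[C:2]#[CH:6]` the trifluoromethyl group stands on C2, C6 carries a hydrogen, and a triple bond joins the two carbons. The product `COC(=O)[N:1]1[O:5][CH:6]=[C:2](C(F)(F)F)[O:9]1` tells which bonds must change. Two bonds form: O5-C6 at the carbon with the hydrogen, O9-C2 at the carbon with the trifluoromethyl group. O5-N1 drops to a single bond, and C6-C2 is drawn as a double bond in the product. As drawn, N1, O5, C6, C2 and O9 make up a ring of five atoms. At the saddle point the reacting atoms form a ring of five atoms.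

None of this gives a height for the barrier, and any height belongs to a level. The saddle point and the minima on both sides were optimised at B3LYP-D3(BJ)/def2-SVP in gas phase; every other level is a single point on those geometries. Two questions are open. What does each change of level do to the barrier? And what barrier stands at each level? Barriers are counted from the separated molecules; unless something else is named they are given in electronic energy, in the gas phase, at B3LYP-D3(BJ)/def2-SVP.

Take the shifts one change at a time. What is the dispersion term worth at the level of the geometry? At B3LYP-D3(BJ)/def2-SVP, in electronic energy, the D3(BJ) dispersion term lowers the barrier, counted from the separated molecules, by 4.8 kcal/mol. What does a change of basis set do, with the dispersion term kept? In electronic energy in the gas phase, the change from B3LYP-D3(BJ)/def2-SVP to B3LYP-D3(BJ)/6-31G(d)//B3LYP-D3(BJ)/def2-SVP lowers the barrier, counted from the separated molecules, by 2.0 kcal/mol. And with the basis set changed and the dispersion term gone? In electronic energy in the gas phase, the change from B3LYP-D3(BJ)/def2-SVP to B3LYP/6-31G(d)//B3LYP-D3(BJ)/def2-SVP raises the barrier, counted from the separated molecules, by 2.8 kcal/mol. Two levels remain, and each has a functional and a basis set of its own. For the first of them, in electronic energy in the gas phase, the change from B3LYP-D3(BJ)/def2-SVP to ωB97M-V/def2-TZVP//B3LYP-D3(BJ)/def2-SVP raises the barrier, counted from the separated molecules, by 5.3 kcal/mol. For the second, in electronic energy in the gas phase, the change from B3LYP-D3(BJ)/def2-SVP to ωB97X-D/6-311+G(d,p)//B3LYP-D3(BJ)/def2-SVP raises the barrier, counted from the separated molecules, by 6.8 kcal/mol.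

A shift alone leaves open where the barrier stands, so each barrier has to be named in its turn. The starting point is a barrier in electronic energy above the separated molecules at B3LYP-D3(BJ)/def2-SVP in the gas phase that comes to 18.6 kcal/mol. The calculation then has a barrier in electronic energy above the separated molecules at B3LYP/def2-SVP//B3LYP-D3(BJ)/def2-SVP in the gas phase that comes to 23.4 kcal/mol. With the other basis set there is a barrier in electronic energy above the separated molecules at B3LYP-D3(BJ)/6-31G(d)//B3LYP-D3(BJ)/def2-SVP in the gas phase that comes to 16.6 kcal/mol. Beside it stands a barrier in electronic energy above the separated molecules at B3LYP/6-31G(d)//B3LYP-D3(BJ)/def2-SVP in the gas phase that comes to 21.4 kcal/mol. The last two entries are a barrier in electronic energy above the separated molecules at ωB97M-V/def2-TZVP//B3LYP-D3(BJ)/def2-SVP in the gas phase that comes to 23.9 kcal/mol and a barrier in electronic energy above the separated molecules at ωB97X-D/6-311+G(d,p)//B3LYP-D3(BJ)/def2-SVP in the gas phase that comes to 25.4 kcal/mol.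

One more thing has to be known: what separates the two sides of the step, `COC(=O)[N+](=O)[O-]` with `C#CC(F)(F)F` on one side and `COC(=O)N1OC=C(C(F)(F)F)O1` on the other? The calculation starts from a -30.8 kcal/mol reaction energy in electronic energy between the separate, relaxed molecules of the two sides at B3LYP-D3(BJ)/def2-SVP in the gas phase. Then come a -26.1 kcal/mol reaction energy in electronic energy between the separate, relaxed molecules of the two sides at B3LYP/def2-SVP//B3LYP-D3(BJ)/def2-SVP in the gas phase and a -34.1 kcal/mol reaction energy in electronic energy between the separate, relaxed molecules of the two sides at B3LYP-D3(BJ)/6-31G(d)//B3LYP-D3(BJ)/def2-SVP in the gas phase. After these stands a -29.4 kcal/mol reaction energy in electronic energy between the separate, relaxed molecules of the two sides at B3LYP/6-31G(d)//B3LYP-D3(BJ)/def2-SVP in the gas phase. The remaining two entries are a -33.3 kcal/mol reaction energy in electronic energy between the separate, relaxed molecules of the two sides at ωB97M-V/def2-TZVP//B3LYP-D3(BJ)/def2-SVP in the gas phase and a -29.0 kcal/mol reaction energy in electronic energy between the separate, relaxed molecules of the two sides at ωB97X-D/6-311+G(d,p)//B3LYP-D3(BJ)/def2-SVP in the gas phase.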